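On seeing `COCS(=O)(=O)[N:8]=[S@:7](C)[CH2:6][C:1](C)=[CH2:2]>>COCS(=O)(=O)[N:8]([CH2:2][C:1](C)=[CH2:6])[S:7]C`, the forecaster pictured a polarised sulfur-nitrogen linkage, with negative charge on N8 and positive charge on S7. It reasoned that N8 should be a good nucleophile and that the departing sulfenyl fragment should be a good leaving group.

Which bonds have to change? The step drawn here, read from left to right, is a [2,3] rearrangement of an allyl sulfilimine to an N-allyl sulfenamide. N8 bears the sulfonyl group, S7 a methyl group, and C1 a second methyl group. C2-N8 forms and C6-S7 breaks. C2-C1 and S7-N8 each drop to a single bond, and C1-C6 rises to a double bond.

How high should the barrier be? The forecaster expected the product to be more stable than the reactant, with its new carbon-nitrogen bond and relocated alkene. It expected the sulfonyl group to spread the charge on nitrogen, which would lower the nucleophilicity of N8 and raise the barrier. It also expected that group to stabilise the developing sulfenamide nitrogen. The methyl group on C1 was thought to stabilise the new double bond between C1 and C6. From these effects the forecaster inferred a figure for the barrier.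

What should the transition state look like? The forecaster reasoned that a clearly exothermic step should have a transition state resembling the reactant. It expected C6-S7 to be only moderately stretched and C2-N8 to be still long. It concluded that the forming bond should be the longer of the two and that the transition state should be early.

Now the energies. Unless something else is named, an energy here is an electronic energy at ωB97M-V/def2-TZVP on geometries from B3LYP-D3(BJ)/def2-SVP in the gas phase and a barrier is counted from the minimum at the reactant end of the path. The overall step comes out with a -22.8 kcal/mol reaction energy in electronic energy between the minima at the two ends of the path at ωB97M-V/def2-TZVP//B3LYP-D3(BJ)/def2-SVP in the gas phase. The barrier in electronic energy above the minimum at the reactant end of the path in the gas phase, always with the saddle point and the minima on both sides as optimised at B3LYP-D3(BJ)/def2-SVP, comes to 8.6 kcal/mol at B3LYP-D3(BJ)/def2-SVP, 14.5 kcal/mol at M06-2X/6-311+G(d,p), 18.2 kcal/mol at M06-2X/def2-TZVP, 11.6 kcal/mol at PBE0-D3(BJ)/def2-SVP and 19.3 kcal/mol at ωB97M-V/def2-TZVP. The blind forecast of 18.0 kcal/mol for the barrier in electronic energy above the minimum at the reactant end of the path at ωB97M-V/def2-TZVP//B3LYP-D3(BJ)/def2-SVP in the gas phase proved 1.3 kcal/mol too low, which counts as a hit.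

How far apart do the reacting atoms stand? For the breaking bond the calculation has C6-S7 measuring 1.90 Å at the reactant end of the path, and next comes C6-S7 measuring 2.39 Å at the transition state. The forecast of 2.35 Å for C6-S7 proved 0.04 Å too short, which counts as a hit. For the forming bond the optimised structure has C2-N8 measuring 2.41 Å. The forecast of 2.25 Å for C2-N8 proved 0.16 Å too short. The product structure has C2-N8 measuring 1.48 Å at the product end of the path.

How far has each bond travelled, and what kind of path is it? The bond orders are of Wiberg's kind, in the IAO basis and the charges are IAO charges, at B3LYP-D3(BJ)/def2-SVP. The path runs in one stage. The saddle point carries C2-N8 with a bond order of 0.23 at the transition state and C6-S7 with a bond order of 0.41. The three-carbon chain between them shows C1-C6 with a bond order of 1.37 and C2-C1 with a bond order of 1.55. C2-N8 has covered 23% of the way to its product bond order, and C6-S7 has covered 48% of the way to its product bond order. Along the path C2-N8 lags behind C6-S7. The two forming and breaking bonds have made 36% of their change in bond order on average at the transition state. The blind forecast that the transition state would be early holds: this is an early transition state.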